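Let us begin at the reactant end of the path, before any bond has started to change. Take the step as drawn: `CC(=O)[C:2]1=[N:6][C@@H:7](C)[CH2:3]1>>CC(=O)[C:2](/[N:6]=[CH:7]/C)=[CH2:3]`. What do you have on the left? The reactant is `CC(=O)[C:2]1=[N:6][C@@H:7](C)[CH2:3]1`, and it holds one four-membered ring. Walk round that ring with me: C2 is joined to N6 by a double bond, N6 to C7 by a single bond, C7 to C3 by a single bond, and C3 back to C2 by a single bond. The step drawn here, read from left to right, is a four-electron ring opening of a 1-azetine.

What sits on those atoms? C2 carries an acetyl group, attached through its carbonyl carbon, and that is the one group on C2. N6 bears nothing beyond its two ring bonds. C7 bears a methyl group and one hydrogen, and it is drawn as a stereocentre. C3 is a methylene carbon with two hydrogens and no other group.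

Now look at the right-hand side, `[CH2:3]=[C:2](/[N:6]=[CH:7]/C)C(C)=O`. Where has the ring gone? The product is an open chain. C2 still holds the acetyl group, and it now stands between two neighbours: C3, a methylene end joined to it by a double bond, and N6, joined to it by a single bond. N6 is joined in turn by a double bond to C7, which keeps its methyl group and its hydrogen and is no longer a stereocentre.

Which bonds have to change to get from one drawing to the other? One bond breaks, and no new bond forms between atoms that were apart. C3-C7 breaks, and that opens the ring. C3-C2 rises to a double bond. N6-C7 rises to a double bond. C2-N6 drops to a single bond. The acetyl group is drawn alike on both sides, and so is the methyl group on C7.

You now have the whole change in front of you: one bond broken and three bonds with a new order. How far has the breaking bond come at the saddle point, and where does this step stand among its like?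

A bond's progress is the share made of its change in Wiberg bond order from end to end of the path; the energies, electronic, in the gas phase, at B3LYP-D3(BJ)/def2-SVP, count from the minimum at the reactant end of the path. 31.1 kcal/mol up to the saddle point, -8.4 kcal/mol from end to end of the path. At the saddle point C3-C7 measures 2.11 Å (bond order 0.57). The 284 steps of its class, computed alike, have a median of 46% for how far the breaking bond has come at the saddle point, and eight of ten lie between 44% and 50%; here it is 44%: this step lies at the lower edge of that span, within a point of its end. Halved at the median of their reaction energies, -6.2 kcal/mol, these steps show a median of 45% at the saddle points of the more downhill half and of 47% in the other half: in this class the bonds have come less far at the saddle points of the more downhill steps; this step is of the more downhill half. Three classes computed alike, in the order of their median reaction energies, each with that median and with the median of how far the bonds have come at its saddle points: a 1,3-dipolar cycloaddition of a nitrile ylide to an alkene, 166 steps: -61.9 kcal/mol, 23%; a 1,3-dipolar cycloaddition of an azide to an alkene, 434 steps: -21.0 kcal/mol, 35%; this step's class, 284 steps: -6.2 kcal/mol, 46%. Within 4 points of the median of this step's class: there lie eight of ten or more of its steps, and so much a next step of the class has to allow for; less far the more downhill that next step is. At the more reliable ωB97M-V/def2-TZVP the median reaction energy for the 1,3-dipolar cycloaddition of a nitrile ylide to an alkene would be about -70 kcal/mol in place of -61.9 kcal/mol.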